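`CC[C:9]#[N+:7][O-:5].CO/[CH:8]=[CH:4]/C=O`

The single change sits on C9: in `CC[C:9]#[N+:7][O-:5]` this carbon bears an ethyl group, in `Br[C:9]#[N+:7][O-:5]` a bromine atom. The partner, `CO/[CH:8]=[CH:4]/C=O`, is the same in both reactions. In each reaction two bonds form, C9-C8 and O5-C4, and a ring of five atoms closes through C9, N7, O5, C4 and C8. The varied group stands directly on an atom that gains a bond, at one end of C9-C8. What does exchanging ethyl for bromine do to the barrier? How long is C9-C8 at each transition state, and how far has it come? Does O5-C4, which starts at an atom two bonds from C9, change with it?

Unless something else is named, an energy here is an electronic energy at ωB97M-V/def2-TZVP on geometries from B3LYP-D3(BJ)/def2-SVP in the gas phase, and a barrier is counted from the separated molecules. In the calculation, from the ethyl member to the bromo member the barrier in electronic energy above the separated molecules at ωB97M-V/def2-TZVP//B3LYP-D3(BJ)/def2-SVP in the gas phase goes down by 2.2 kcal/mol, from 16.7 kcal/mol to 14.5 kcal/mol. Where on the path do the two transition states stand? The transition state is early in both members. The bond to examine now is C9-C8, at the atom that carries the varied group. For its length, C9-C8 at the transition state of the ethyl member, 2.00 Å, is shorter than that bond at the transition state of the bromo member, 2.11 Å. Bond orders are Wiberg bond orders in the IAO basis, at B3LYP-D3(BJ)/def2-SVP. How far has this bond come? The share of its change in bond order that C9-C8 has made at the transition state of the bromo member, 36%, is smaller than that at the transition state of the ethyl member, 42%. Then comes the other new bond, O5-C4. The two members are about the same in the O5-C4 distance and the share of its change in bond order that O5-C4 has made, all at the transition state. Setting the two new bonds against each other inside one structure, at the transition state of the ethyl member, C9-C8 is further along than O5-C4.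

The step ends at the ring products `CC[C:9]1=[N:7][O:5][C@H:4](C=O)[C@H:8]1OC` and `CO[C@H:8]1[C:9](Br)=[N:7][O:5][C@@H:4]1C=O`. Computed from end to end of the step, the reaction energy in electronic energy between the separate, relaxed molecules of the two sides at ωB97M-V/def2-TZVP//B3LYP-D3(BJ)/def2-SVP in the gas phase for the bromo member, -45.1 kcal/mol, is lower than that for the ethyl member, -37.2 kcal/mol. A second pair of barriers stands beside the first: the barrier in electronic energy above the separated molecules at B3LYP-D3(BJ)/def2-SVP in the gas phase for the ethyl member, 11.2 kcal/mol, is higher than that for the bromo member, 8.7 kcal/mol. How does the barrier go with the C9-C8 distance at the transition state? In this pair the lower barrier in electronic energy above the separated molecules at ωB97M-V/def2-TZVP//B3LYP-D3(BJ)/def2-SVP in the gas phase goes with the longer C9-C8 distance at the transition state.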